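A: Start with the drawing: `C1CC([C:4]2=[CH:5][C@@H:9]([B:6]3OCCO3)[CH:3]=[CH:2]2)C1>>C1CC([C:4]2=[CH:2][C@H:3]([B:6]3OCCO3)[CH:9]=[CH:5]2)C1`. The main ring holds five carbons: C2, C3, C4, C5 and C9. C9 is its one saturated carbon, and it carries B6 and a hydrogen. B6 belongs to a second five-membered ring, closed by two oxygens and two carbons. Next to C9 stand C3 and C5, each with one hydrogen. The cyclobutyl group sits on C4, which bears no hydrogen.

B: What must change, going by the two sides as drawn?

A: B6-C3 forms and B6-C9 breaks. In the ring, C3-C2 drops to a single bond, C4-C5 drops to a single bond, C9-C5 rises to a double bond and C2-C4 rises to a double bond. The step drawn here, read from left to right, is a [1,5]-sigmatropic shift of a boryl group around a cyclopentadiene ring. The two sides of this step are mirror images of one molecule, which a drawing without stereo marks does not show: the step is degenerate.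

B: What would one have expected from the structures alone?

A: The forecaster reasoned that the vacant p orbital on boron would bridge C9 and C3. B6 should then keep bonds to both carbons and never be left without bonding. The forecaster argued that the two oxygens would blunt that orbital and raise the barrier above that of a bare dialkylboryl group. The shift should still be easier than a hydrogen or carbon migration in the same ring. The forecaster guessed a figure for the barrier on that reasoning.

B: What did it picture for the saddle point?

A: The forecaster pictured a symmetric bridged transition state with B6 equidistant from C9 and C3. That structure should lie midway along the path. The bond to C3 should form exactly as the bond to C9 breaks, and the whole shift should run in a single stage.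

B: Then to the calculation. What is the setting?

A: The setting, unless another is named: electronic energy, B3LYP-D3(BJ)/def2-SVP, the gas phase, with a barrier measured from the minimum at the reactant end of the path. The bond orders are of Wiberg's kind, in the IAO basis and the charges are IAO charges.

B: Which lengths do B6-C3 and B6-C9 have near the foot of the climb?

A: Once 2% of the stretch of the path in which the bonds change lies behind, the electronic energy at B3LYP-D3(BJ)/def2-SVP in the gas phase has come to 3.1 kcal/mol above the minimum at the reactant end of the path; B6-C3 measures 2.28 Å (bond order 0.10), B6-C9 measures 1.59 Å (0.86).

B: Where does the transition state lie?

A: The transition state comes at 50% of the stretch of the path in which the bonds change. The blind forecast that the transition state would be central holds: early or late is judged here by the bond orders: on average the two forming and breaking bonds have come 49% of their way at the transition state (early under 40%, late over 60%), which makes it central; the place on the way, in per cent of the stretch, is a second measure.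

B: How high is that saddle point?

A: The calculation gives a barrier of 13.8 kcal/mol at ωB97M-V/def2-TZVP//B3LYP-D3(BJ)/def2-SVP in the gas phase, in electronic energy, above the minimum at the reactant end of the path. Beside it stands a barrier of 13.2 kcal/mol at B3LYP-D3(BJ)/def2-SVP in the gas phase, in electronic energy, above the minimum at the reactant end of the path. The blind forecast of 14.0 kcal/mol for the barrier in electronic energy above the minimum at the reactant end of the path at B3LYP-D3(BJ)/def2-SVP in the gas phase came out 0.8 kcal/mol too high, which counts as a hit.

B: Do the two bonds at B6 change together or one after the other?

A: B6-C3 has made half of its change by 48% of the stretch of the path in which the bonds change. Next, B6-C9 has made half of its change by 53% of that stretch. The blind forecast that the two bonds would change together along the path is left without a verdict here. For the course of the bond changes, the forecast that the path would run in one stage holds: along the path the bonds change in one stage.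

B: And B6-C3 and B6-C9 near the close of the stretch?

A: Once 98% of the stretch of the path in which the bonds change lies behind, the electronic energy at B3LYP-D3(BJ)/def2-SVP in the gas phase has come to 2.4 kcal/mol above the minimum at the reactant end of the path; B6-C3 measures 1.59 Å (bond order 0.86), B6-C9 measures 2.27 Å (0.10). The point at 98% of that stretch is not the path's end: its energy stands 2.4 kcal/mol above the minimum at the product end of the path. The step has a reaction energy of 0.0 kcal/mol at B3LYP-D3(BJ)/def2-SVP in the gas phase, in electronic energy, between the minima at the two ends of the path.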